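`[OH+]=C([CH:4]=[CH2:9])[C:2](Cl)=[CH2:7]`

Bonds to track: C9-C7 forms, and it is the one new bond of the step. C9-C4 drops to a single bond, and C2-C7 drops to a single bond. The reactant `[CH2:9]=[CH:4]C(=[OH+])[C:2](=[CH2:7])Cl` is a cation with the positive charge drawn on oxygen. The oxygen-bearing carbon carries two arms: one runs from C4 to the methylene end C9, the other from C2, which bears the chlorine, to the methylene end C7. Joining the two methylene ends closes a ring of five carbons: C2, C7, C9, C4 and the oxygen-bearing carbon. The product `OC1=[C:2](Cl)[CH2:7][CH2:9][CH+:4]1` as drawn has its hydroxyl group on a ring carbon double-bonded to C2, the chlorine still on C2, and the positive charge on C4.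

The saddle point of this step and the minima on both sides were optimised at B3LYP-D3(BJ)/def2-SVP, and every other level here is a single point on those geometries. How high is the saddle point above the reactant? Where does the closed ring end up relative to the open cation? And how far do those two numbers differ from one level to the next?

Convention for these notes: barriers are counted from the reactant at its lowest located minimum; unless something else is named they are given in electronic energy, in the gas phase, at B3LYP-D3(BJ)/def2-SVP. For the ring closure, the calculation finds a 20.6 kcal/mol barrier in electronic energy above the reactant at its lowest located minimum at B3LYP-D3(BJ)/def2-SVP in the gas phase. Between open cation and closed ring it has a reaction energy of -9.7 kcal/mol in electronic energy between the separate, relaxed molecules of the two sides at B3LYP-D3(BJ)/def2-SVP in the gas phase.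

Now a change of basis set alone: the single points give a 19.4 kcal/mol barrier in electronic energy above the reactant at its lowest located minimum at B3LYP-D3(BJ)/def2-TZVP//B3LYP-D3(BJ)/def2-SVP in the gas phase. For the ring closure overall there is a reaction energy of -9.3 kcal/mol in electronic energy between the separate, relaxed molecules of the two sides at B3LYP-D3(BJ)/def2-TZVP//B3LYP-D3(BJ)/def2-SVP in the gas phase. Set against B3LYP-D3(BJ)/def2-SVP, B3LYP-D3(BJ)/def2-TZVP//B3LYP-D3(BJ)/def2-SVP lowers the barrier, counted from the reactant at its lowest located minimum, by 1.2 kcal/mol, both in electronic energy in the gas phase.

Next, another functional on that same basis set, which yields a 16.9 kcal/mol barrier in electronic energy above the reactant at its lowest located minimum at PBE0-D3(BJ)/def2-TZVP//B3LYP-D3(BJ)/def2-SVP in the gas phase. The two sides of the step stand apart by a reaction energy of -16.4 kcal/mol in electronic energy between the separate, relaxed molecules of the two sides at PBE0-D3(BJ)/def2-TZVP//B3LYP-D3(BJ)/def2-SVP in the gas phase. Set against B3LYP-D3(BJ)/def2-SVP, PBE0-D3(BJ)/def2-TZVP//B3LYP-D3(BJ)/def2-SVP lowers the barrier, counted from the reactant at its lowest located minimum, by 3.6 kcal/mol, both in electronic energy in the gas phase.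

Back to the basis set of the optimisation, with another functional: here the ring closure has a 21.4 kcal/mol barrier in electronic energy above the reactant at its lowest located minimum at ωB97X-D/def2-SVP//B3LYP-D3(BJ)/def2-SVP in the gas phase. The step overall comes with a reaction energy of -12.9 kcal/mol in electronic energy between the separate, relaxed molecules of the two sides at ωB97X-D/def2-SVP//B3LYP-D3(BJ)/def2-SVP in the gas phase. Set against B3LYP-D3(BJ)/def2-SVP, ωB97X-D/def2-SVP//B3LYP-D3(BJ)/def2-SVP moves the barrier, counted from the reactant at its lowest located minimum, by 0.8 kcal/mol, which counts as about the same, both in electronic energy in the gas phase.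

Last, a level that differs from all of these in both functional and basis set, where the calculation has a 19.3 kcal/mol barrier in electronic energy above the reactant at its lowest located minimum at M06-2X/6-311+G(d,p)//B3LYP-D3(BJ)/def2-SVP in the gas phase. The closed ring stands at a reaction energy of -11.2 kcal/mol in electronic energy between the separate, relaxed molecules of the two sides at M06-2X/6-311+G(d,p)//B3LYP-D3(BJ)/def2-SVP in the gas phase. Set against B3LYP-D3(BJ)/def2-SVP, M06-2X/6-311+G(d,p)//B3LYP-D3(BJ)/def2-SVP lowers the barrier, counted from the reactant at its lowest located minimum, by 1.3 kcal/mol, both in electronic energy in the gas phase.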